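What could a reader of the bare structures know? The forecaster could see the drawn molecules, the bonds that change, the level, the medium and what was asked; it could see no number of the calculation. The step as drawn is `O=C1CC[N+:1](=[CH2:2])[N-:8]1.C[C:5]#[C:6]C(F)(F)F>>C[C:5]1=[C:6](C(F)(F)F)[N:8]2C(=O)CC[N:1]2[CH2:2]1`.

As drawn, from left to right, this step is a 1,3-dipolar cycloaddition of an azomethine imine to an alkyne.

Partner A is `[CH2:2]=[N+:1]1CCC(=O)[N-:8]1`, which bears N1, C2 and N8, and partner B is `C[C:5]#[C:6]C(F)(F)F`, which bears C5 and C6. Partner A has a five-membered ring that holds a carbonyl group and two adjacent nitrogens. N1 is drawn with a positive charge and a double bond to the methylene carbon C2, and N8 is drawn with a negative charge beside the carbonyl carbon. In partner B, C5 bears a methyl group and C6 bears a trifluoromethyl group, with a triple bond between them. Two bonds form, C2-C5 and N8-C6. In the product, C2-N1 is drawn single and C5-C6 is drawn double.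

What should the transition state look like from the drawings alone? The forecaster reasoned that the trifluoromethyl group would pull electron density out of the triple bond. It pictured N8 as the nucleophilic end of the dipole and C2 as the electrophilic end. N8 should attack C6, the carbon bearing that group, and C2 should attack C5, the carbon bearing the methyl group, though the forecaster was probably mistaken to see this as a match of polarities, since a trifluoromethyl group usually makes the far carbon, C5, the electrophilic one. The forecaster judged that these two interactions would complement each other, so the two forming bonds should have similar lengths, with N8-C6 slightly further along. The forecaster reasoned that bending the linear triple bond would cost energy, and it expected that cost to show in the barrier. Counted from the complex of the two partners, the forecaster then settled on a single figure for the barrier. It expected both bonds to be still long at the saddle point, and it concluded that the alkyne bending required should make the transition state central.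

How long are the two new bonds at the saddle point? The optimised structure has C2-C5 at 2.21 Å at the transition state. The forecast of 2.30 Å for C2-C5 is 0.09 Å longer than the calculated value and counts as a hit.

For the other new bond, the same structure has N8-C6 at 2.29 Å. The forecast of 2.20 Å for N8-C6 is 0.09 Å shorter than the calculated value and counts as a hit.

What do these bonds measure once the ring is closed? The closed ring has C2-C5 at 1.52 Å at the product end of the path and N8-C6 at 1.40 Å.

How far along the path does the saddle point stand? By bond order is meant the Wiberg bond order in the IAO basis, by charge the IAO charge, at B3LYP-D3(BJ)/def2-SVP. The two new bonds carry a bond order of 0.32 for C2-C5 at the transition state and a bond order of 0.25 for N8-C6. Among the old bonds, the structure has a bond order of 1.41 for C2-N1 and a bond order of 2.44 for C5-C6. C2-C5 has covered 32% of the way to its product bond order, and N8-C6 has covered 23% of the way to its product bond order. The blind forecast that N8-C6 would be slightly further along does not hold: C2-C5 is ahead. On average the two forming bonds stand at 27% of their change in bond order. The blind forecast that the transition state would be central does not hold: the saddle point is early.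

What happens to the charges on the reacting atoms? In partner A the path starts with N8 with a charge of -0.35 e at the reactant end of the path and reaches N8 with a charge of -0.28 e at the transition state. In partner B the path starts with C5 with a charge of 0.08 e at the reactant end of the path and reaches C5 with a charge of -0.03 e at the transition state.

How are the frontier orbitals of the two partners spaced? The calculation has a gap of 6.3 eV from the HOMO of partner A to the LUMO of partner B at B3LYP-D3(BJ)/def2-SVP, beside a gap of 6.5 eV from the HOMO of partner B to the LUMO of partner A at B3LYP-D3(BJ)/def2-SVP.

What does it cost to bring the partners to this structure? The setting, unless another is named: electronic energy, ωB97M-V/def2-TZVP//B3LYP-D3(BJ)/def2-SVP, the gas phase, with a barrier measured from the complex of the two partners. The 9.4 kcal/mol of electronic energy to distort partner A, the 12.6 kcal/mol of electronic energy to distort partner B and the electronic interaction energy of -15.2 kcal/mol between them add up to the barrier of 6.8 kcal/mol in electronic energy above the separated molecules at B3LYP-D3(BJ)/def2-SVP in the gas phase. Of the two distortions, the electronic distortion energy of partner B at B3LYP-D3(BJ)/def2-SVP in the gas phase, 12.6 kcal/mol, is larger than that of partner A, 9.4 kcal/mol.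

How much energy does the whole step release? The two ends of the path are separated by a reaction energy of -46.5 kcal/mol between the minima at the two ends of the path, in electronic energy at ωB97M-V/def2-TZVP//B3LYP-D3(BJ)/def2-SVP in the gas phase.

How high is the climb from the complex? For this climb, the calculation gives a 21.1 kcal/mol barrier above the complex of the two partners, in electronic energy at ωB97M-V/def2-TZVP//B3LYP-D3(BJ)/def2-SVP in the gas phase. The blind forecast of 18.0 kcal/mol for the barrier in electronic energy above the complex of the two partners at ωB97M-V/def2-TZVP//B3LYP-D3(BJ)/def2-SVP in the gas phase lies 3.1 kcal/mol under the calculated value.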